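The job in `O=C(C(F)(F)F)[C:8](=[CH2:7])[CH2:3][O:5][C:6]#[N:9]>>O=C(C(F)(F)F)[C:8]([CH2:7][N:9]=[C:6]=[O:5])=[CH2:3]` is one bond made, N9-C7, and one bond broken, O5-C3. The step drawn here, read from left to right, is a [3,3]-sigmatropic rearrangement of an allylic cyanate or thiocyanate to an isocyanate or isothiocyanate. The reactant, `[CH2:7]=[C:8]([CH2:3][O:5][C:6]#[N:9])C(=O)C(F)(F)F`, is an allylic cyanate. C3 is a methylene carbon holding O5, and O5 is joined to C6, the carbon of the cyano group, whose nitrogen is N9. C7 is the terminal methylene of the carbon-carbon double bond to C8. C3 and C7 each carry two hydrogens. C8, the central carbon of the allyl unit, has no hydrogen and carries a trifluoroacetyl group, a ketone carbonyl bearing a trifluoromethyl group. The product, `[CH2:3]=[C:8]([CH2:7][N:9]=[C:6]=[O:5])C(=O)C(F)(F)F`, is an isocyanate with N9 on C7. C8-C7 drops to a single bond and C3-C8 rises to a double bond, which makes C3 the terminal methylene of the product's alkene. N9-C6 drops from a triple to a double bond and C6-O5 rises to a double bond, with O5 bound to C6 alone in the isocyanate group. At the saddle point the reacting atoms form a ring of six atoms. A solvent model enters by single points alone, on the geometries optimised in the gas phase; the barriers told here are electronic energies, all at B3LYP-D3(BJ)/def2-SVP; every barrier is taken from the reactant at its lowest located minimum. This step's barrier is 15.8 kcal/mol in a conductor-like polarizable continuum model of acetonitrile and 15.2 kcal/mol in the SMD (solvation model based on density) continuum model of acetonitrile: the change of model shifts the barrier by -0.6 kcal/mol. In the class as counted, 384 steps, this change of model moves the barrier by -0.7 kcal/mol in the median; -1.3 kcal/mol to -0.3 kcal/mol covers eight of ten steps; this step is one of the counted; it lies within that span. For a further step that belongs to this class, its barrier in the conductor-like model of acetonitrile less 0.7 kcal/mol stands for the one in the SMD model of acetonitrile, the margin being 0.6 kcal/mol (so far does the span reach from its median); no error of a continuum model is in that margin, only the spread of the shift; with 0.6 kcal/mol of margin on 0.7 kcal/mol, eight cases of ten share the sign of the shift, while its size runs from -1.3 kcal/mol to -0.3 kcal/mol. On the present step 15.8 kcal/mol less 0.7 kcal/mol comes out at 15.1 kcal/mol, while the SMD model of acetonitrile gives 15.2 kcal/mol, a distance of 0.1 kcal/mol, inside the margin; without the 0.7 kcal/mol of the rule the gap is 0.6 kcal/mol.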